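Begin with what is drawn, and trust nothing else yet: the 2-pyridyl member `CO[C:2]([O:5][C@H:1](c1ccccn1)[CH:7]=[CH2:6])=[CH2:9]>>CO[C:2](=[O:5])[CH2:9][CH2:6]/[CH:7]=[CH:1]\c1ccccn1` and the isopropoxy member `CO[C:2]([O:5][C@H:1](OC(C)C)[CH:7]=[CH2:6])=[CH2:9]>>CO[C:2](=[O:5])[CH2:9][CH2:6]/[CH:7]=[CH:1]\OC(C)C`. In both, C1 carries O5 and C7, O5 is joined to C2, and C2 carries a methoxy group and the methylene end C9. C7 runs on to the terminal carbon C6. The two differ in one group only, the one on C1: a 2-pyridyl ring or an isopropoxy group. O5-C1 breaks and C9-C6 forms. C1-C7 rises to a double bond, C2-O5 rises to a double bond, C9-C2 drops to a single bond, and C7-C6 drops to a single bond. The varied group sits directly on an atom of the bond that breaks.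

What could be said of that group before any calculation? The forecaster reasoned that the fragment C1-C7-C6 would carry partial positive charge at the transition state. The forecaster argued that a group able to donate electrons into that charge would bring the barrier down. It expected the isopropoxy oxygen to feed its lone pair into C1 as O5-C1 stretched. It thought the 2-pyridyl ring would also spread the charge, but it judged that help to be weaker from an electron-poor ring. It reasoned that two oxygens on C1 should give the reactant some stabilization, and it judged the donation to be the bigger effect. The forecaster concluded that the isopropoxy member would have the lower barrier, and it guessed a size for the gap.

Now the barriers, and how they are counted: unless something else is named, barriers are counted from the reactant at its lowest located minimum and given in electronic energy, in the gas phase, at ωB97M-V/def2-TZVP//B3LYP-D3(BJ)/def2-SVP. The blind forecast that the isopropoxy member would have the lower barrier holds: the barrier in electronic energy above the reactant at its lowest located minimum at ωB97M-V/def2-TZVP//B3LYP-D3(BJ)/def2-SVP in the gas phase for the 2-pyridyl member, 28.1 kcal/mol, is higher than that for the isopropoxy member, 22.3 kcal/mol. As for the gap, the blind forecast of 3.0 kcal/mol for the gap by which the isopropoxy member would lie below the other, both barriers taken in electronic energy above the reactant at its lowest located minimum at ωB97M-V/def2-TZVP//B3LYP-D3(BJ)/def2-SVP in the gas phase, came out 2.8 kcal/mol too small. Stated from one member to the other, the barrier in electronic energy above the reactant at its lowest located minimum at ωB97M-V/def2-TZVP//B3LYP-D3(BJ)/def2-SVP in the gas phase of the isopropoxy member lies 5.8 kcal/mol below that of the 2-pyridyl member.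

What has to be known next is what each transition state looks like. The reacting atoms of each member form a ring of six atoms, a boat. One definition comes before any bond is judged: the charges are IAO charges and the bond orders are of Wiberg's kind, in the IAO basis, at B3LYP-D3(BJ)/def2-SVP. The group stands on C1. The bond to ask about is O5-C1, set against C9-C6. O5-C1 is further along than C9-C6 at the transition state of the 2-pyridyl member, and O5-C1 is further along than C9-C6 at the transition state of the isopropoxy member. How far has the pair of bonds come? On average the two forming and breaking bonds stand at 33% of their change in bond order at the transition state of the 2-pyridyl member, and on average the two forming and breaking bonds stand at 38% of their change in bond order at the transition state of the isopropoxy member. And where on the path do the saddle points stand? The transition state is early in both members.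

What sits on the atoms themselves? Begin at C1, the atom that bears the group: the charge on C1 at the transition state of the 2-pyridyl member, 0.02 e, is more negative than that at the transition state of the isopropoxy member, 0.22 e. At C9, one end of the forming bond, the charge on C9 at the transition state of the isopropoxy member, -0.42 e, is more negative than that at the transition state of the 2-pyridyl member, -0.37 e. The two members are about the same in the charge on C6 and the synchronicity, all at the transition state.

Where does the step end? The reaction energy in electronic energy between the reactant and the product, each at its lowest located minimum at ωB97M-V/def2-TZVP//B3LYP-D3(BJ)/def2-SVP in the gas phase for the isopropoxy member, -35.4 kcal/mol, is higher than that for the 2-pyridyl member, -36.5 kcal/mol. One check on the barriers remains. The barrier in electronic energy above the reactant at its lowest located minimum at B3LYP-D3(BJ)/def2-SVP in the gas phase for the isopropoxy member, 15.6 kcal/mol, is lower than that for the 2-pyridyl member, 20.8 kcal/mol.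

That leaves O5, the oxygen at the breaking bond: the charge on O5 at the transition state of the isopropoxy member, -0.50 e, is more negative than that at the transition state of the 2-pyridyl member, -0.45 e. Does the charge on O5 go along with the barrier here? In this pair the lower barrier in electronic energy above the reactant at its lowest located minimum at ωB97M-V/def2-TZVP//B3LYP-D3(BJ)/def2-SVP in the gas phase goes with the more negative charge on O5 at the transition state.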